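`[BH3-:6][NH3+:9].Cc1ccc(/[CH:5]=[N:3]/C)cc1>>[BH2:6][NH2:9].Cc1ccc([CH2:5][NH:3]C)cc1`

`[BH3-:6][NH3+:9].C/[CH:5]=[N:3]/C>>[BH2:6][NH2:9].C[CH2:5][NH:3]C`

The two reactions drawn here belong to one class: read from left to right, each is a transfer of two hydrogens from an amine borane to an imine.

One group separates the two structures: the substituent on C5 of the imine, a 4-methylphenyl ring in the 4-methylphenyl member and a methyl group in the methyl member. That group stands directly on C5, an atom that gains a bond, and one atom removed from N3. In the 4-methylphenyl member the ring's own methyl group lies further off, on the ring carbon opposite the one attached to C5. In both imines C5 carries one hydrogen and is doubly bonded to N3, and N3 carries a methyl group. The other reactant, identical in both members, is the amine borane, with B6 joined to N9 and three hydrogens on each; H6 is one of those on B6, and H9 one of those on N9. In both members two bonds form, H6-C5 and H9-N3, and two break, B6-H6 and H9-N9, while C5-N3 drops to a single bond. One product is a boron-nitrogen compound with two hydrogens on each of B6 and N9. The other is a secondary amine: in the 4-methylphenyl member C5 is a methylene carbon between the ring and N3, and in the methyl member the amine is ethylmethylamine.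

No lower barrier is named where the two lie within 1.0 kcal/mol; all barriers here come from one level, B3LYP-D3(BJ)/def2-SVP, in the gas phase; the zero of both barriers is the separated molecules; one set of geometries, from B3LYP-D3(BJ)/def2-SVP, serves both kinds of energy, and the harmonic frequencies come from there too; for the free energies every molecule counts as an ideal gas at 1 atm and 298.15 K; from two separated molecules a barrier in free energy also counts the free motion that is lost when the two move as one at the saddle point, which the electronic energy leaves out.

In electronic energy, the 4-methylphenyl member has a barrier of 7.0 kcal/mol and the methyl member one of 5.2 kcal/mol: the two lie 1.8 kcal/mol apart, and the methyl member has the lower barrier.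

In free energy the barrier is 15.7 kcal/mol for the 4-methylphenyl member and 14.9 kcal/mol for the methyl member; the gap, 0.8 kcal/mol, is too close to call.

With the change of the kind of energy the 4-methylphenyl member's barrier moves by +8.7 kcal/mol and the methyl member's by +9.7 kcal/mol; with its sign, as the methyl member's barrier less the 4-methylphenyl member's, the gap reads -1.8 kcal/mol and then -0.8 kcal/mol: a move of 1.0 kcal/mol.

Over 78 counted pairs, made of 80 reactions of this class, a barrier's move has a median size of 10.5 kcal/mol, a gap's move one of 0.6 kcal/mol, and eight of ten gaps move by no more than 1.1 kcal/mol; counted over the 46 pairs whose gap is called in electronic energy: the same order in free energy in 34, the other order in none, too close to call in 12; this pair is one of those counted.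

When a further pair of the class is taken up, the gap in electronic energy stands for the gap in free energy, give or take 1.1 kcal/mol in eight cases of ten; the barriers themselves move at least twice as far: 10.5 kcal/mol in the median against 0.6 kcal/mol; how true the harmonic treatment is lies outside these numbers.

This pair's gap moves by 1.0 kcal/mol, within the allowance of 1.1 kcal/mol; the pair's order, called in electronic energy, comes too close to call in free energy.

How often such an estimate holds was counted on some computed cases of the class; for further cases it may hold less often.

Outside that comparison, on the same geometries, the more reliable ωB97M-V/def2-TZVP gives electronic barriers of 14.0 kcal/mol for the 4-methylphenyl member and 12.7 kcal/mol for the methyl member.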